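`[CH:8]#[N+:9][O-:5].COC(=O)[C:2](OC(C)=O)=[CH2:7]`

Student: When someone quotes the barrier of this cycloaddition, which number do they mean?

Start with the ring in which the bonds change: the reacting atoms O5, N9, C8, C7 and C2 form a ring of five atoms at the transition state, with the methyl ester's carbonyl group s-cis to the C7-C2 double bond. The first reactant, `[CH:8]#[N+:9][O-:5]`, brings O5, N9 and C8. The second reactant, `COC(=O)[C:2](OC(C)=O)=[CH2:7]`, brings C7, a methylene end, and C2, which carries the ester group and the acetoxy group. C8-C7 forms and O5-C2 forms, and the result is the product `COC(=O)[C@@:2]1(OC(C)=O)[O:5][N:9]=[CH:8][CH2:7]1`. C7-C2 drops to a single bond and C8-N9 drops from a triple to a double bond in the same step.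

How high is the saddle point, and what happens to that height when the kind of energy or the starting point of the count is changed? A convention is needed before any energy: what follows is electronic energy at ωB97M-V/def2-TZVP on geometries from B3LYP-D3(BJ)/def2-SVP in the gas phase wherever nothing else is named, with each barrier counted from the separated molecules. Under that convention the calculation finds a barrier of 12.5 kcal/mol in electronic energy above the separated molecules at ωB97M-V/def2-TZVP//B3LYP-D3(BJ)/def2-SVP in the gas phase.

Now go through the kinds of energy in turn. With the vibrations in their ground state counted in, the same saddle point has a barrier of 13.8 kcal/mol in electronic energy with zero-point energy above the separated molecules at ωB97M-V/def2-TZVP//B3LYP-D3(BJ)/def2-SVP in the gas phase. Next comes the enthalpy: going from electronic energy to enthalpy at B3LYP-D3(BJ)/def2-SVP in the gas phase moves the barrier, counted from the separated molecules, by 0.4 kcal/mol, which counts as about the same. Then the free energy, where going from electronic energy to free energy (harmonic, 1 atm) at B3LYP-D3(BJ)/def2-SVP in the gas phase raises the barrier, counted from the separated molecules, by 12.2 kcal/mol. What does the treatment of the low modes do to this? With it, the computed result is a barrier of 25.3 kcal/mol in free energy (low modes after Grimme, 1 atm) above the separated molecules at ωB97M-V/def2-TZVP//B3LYP-D3(BJ)/def2-SVP in the gas phase.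

A free energy also needs a standard state. The standard state of a free energy in a dissolved phase is the agreed concentration of one mole per litre at which every species is taken, in place of the pressure of one atmosphere used for gases. At that concentration the step shows a barrier of 23.4 kcal/mol in free energy (low modes after Grimme, 1 M) above the separated molecules at ωB97M-V/def2-TZVP//B3LYP-D3(BJ)/def2-SVP in the gas phase.

From where is the barrier counted? The two partners can meet in a complex, and that complex is a second zero. From there the climb comes out as a barrier of 16.3 kcal/mol in electronic energy above the complex of the two partners at ωB97M-V/def2-TZVP//B3LYP-D3(BJ)/def2-SVP in the gas phase.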